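`CC(=O)/[CH:1]=[N+:7](/C)[O-:5].C[C:8](CC#N)=[CH2:4]`

Look at the ring of five atoms in which the bonds change: C1, N7 and O5 of the nitrone, C4 and C8 of the alkene, as drawn in `CC(=O)/[CH:1]=[N+:7](/C)[O-:5].C[C:8](CC#N)=[CH2:4]>>CC(=O)[C@@H:1]1[N:7](C)[O:5][C@@:8](C)(CC#N)[CH2:4]1`. The step drawn here, read from left to right, is a 1,3-dipolar cycloaddition of a nitrone to an alkene. Two bonds form, C1-C4 and O5-C8. C1-N7 drops to a single bond, and C4-C8 drops to a single bond as well. The transition state on this path is exo, with the carbonyl of the acetyl group s-trans to the reacting C1-N7 double bond.

So how high is the barrier? One saddle point carries several numbers, all correct, so which one do you quote, and counted from where? Let us fix the convention: unless something else is named, barriers are counted from the separated molecules and given in electronic energy, in the gas phase, at ωB97M-V/def2-TZVP//B3LYP-D3(BJ)/def2-SVP. Your starting figure is a barrier that comes to 11.5 kcal/mol in electronic energy above the separated molecules at ωB97M-V/def2-TZVP//B3LYP-D3(BJ)/def2-SVP in the gas phase.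

What happens with zero-point energy? You now arrive at a barrier that comes to 12.6 kcal/mol in electronic energy with zero-point energy above the separated molecules at ωB97M-V/def2-TZVP//B3LYP-D3(BJ)/def2-SVP in the gas phase. The enthalpy of activation is the enthalpy of the saddle point minus that of the starting molecules. Here you read a barrier that comes to 12.0 kcal/mol in enthalpy above the separated molecules at ωB97M-V/def2-TZVP//B3LYP-D3(BJ)/def2-SVP in the gas phase. Next comes free energy, and you find a barrier that comes to 26.1 kcal/mol in free energy (harmonic, 1 atm) above the separated molecules at ωB97M-V/def2-TZVP//B3LYP-D3(BJ)/def2-SVP in the gas phase. What about the low modes? Their treatment brings you to a barrier that comes to 26.6 kcal/mol in free energy (low modes after Grimme, 1 atm) above the separated molecules at ωB97M-V/def2-TZVP//B3LYP-D3(BJ)/def2-SVP in the gas phase.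

Last comes the standard state. With harmonic modes you have a barrier that comes to 24.2 kcal/mol in free energy (harmonic, 1 M) above the separated molecules at ωB97M-V/def2-TZVP//B3LYP-D3(BJ)/def2-SVP in the gas phase. With the low modes treated apart you have a barrier that comes to 24.7 kcal/mol in free energy (low modes after Grimme, 1 M) above the separated molecules at ωB97M-V/def2-TZVP//B3LYP-D3(BJ)/def2-SVP in the gas phase.

From where do you count? So far every value began at the separated molecules. The two partners also form a complex, and that minimum is a starting point of its own. From there the calculation yields a barrier that comes to 20.3 kcal/mol in electronic energy above the complex of the two partners at ωB97M-V/def2-TZVP//B3LYP-D3(BJ)/def2-SVP in the gas phase. Switch the kind of energy and you find a barrier that comes to 23.1 kcal/mol in free energy (harmonic, 1 M) above the complex of the two partners at ωB97M-V/def2-TZVP//B3LYP-D3(BJ)/def2-SVP in the gas phase.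

How far apart do the two zeros lie? Counted from the complex of the two partners the barrier in electronic energy at B3LYP-D3(BJ)/def2-SVP in the gas phase is 10.9 kcal/mol higher than counted from the separated molecules. The depth of the complex is no sharp number here: in a double-zeta basis close partners borrow each other's basis functions, and that lowers both the complex and the transition state by a few kcal/mol against the separated molecules.

Where does the step lead? The step has a reaction energy of -27.0 kcal/mol in electronic energy between the minima at the two ends of the path at ωB97M-V/def2-TZVP//B3LYP-D3(BJ)/def2-SVP in the gas phase. It also has a reaction energy of -19.2 kcal/mol in electronic energy between the minima at the two ends of the path at B3LYP-D3(BJ)/def2-SVP in the gas phase.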